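Let us start with what is drawn on the board. The dipole is `C[N-:5][N+:9]#[C:8]C(F)(F)F`: its carbon end C8 carries a trifluoromethyl group, its nitrogen end N5 carries a methyl group and a formal negative charge, and the nitrogen N9 between them is formally positive. The alkene is `C[C:6]([N+](=O)[O-])=[CH2:1]`: C6 carries both a methyl group and the nitro group, and C1 is a plain methylene end.

The two partners can meet in two ways. On the substituted carbon at nitrogen path, C8-C1 forms and N5-C6 forms, and we arrive at `C[N:5]1[N:9]=[C:8](C(F)(F)F)[CH2:1][C@@:6]1(C)[N+](=O)[O-]`. On the substituted carbon at carbon path, C8-C6 forms and N5-C1 forms, and we arrive at `C[N:5]1[CH2:1][C@@:6](C)([N+](=O)[O-])[C:8](C(F)(F)F)=[N:9]1`. In both products the drawn ring has five members, the triple bond C8-N9 drops to a double bond, and the alkene double bond drops to a single bond. Both products keep the same groups; what differs is the ring atom next to the carbon with the nitro group.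

What would one say from the structures alone? The forecaster reasoned that the main orbital interaction would run from the filled orbital of the dipole to the empty orbital of the nitro alkene. It reasoned that the filled orbital would have its largest lobe on the carbon end of the dipole, and that the empty orbital would have its largest lobe on the methylene carbon. Pairing large lobe with large lobe should then bring C8 to C1 and N5 to C6. The forecaster argued that size would point the same way, with the trifluoromethyl carbon expected to approach the bare methylene and the nitrogen with its methyl group expected to take the carbon with two substituents. The forecaster expected that the substituted carbon at nitrogen path would have the lower barrier by a clear margin.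

Before any energy goes on the board, our convention: what follows is electronic energy at ωB97M-V/def2-TZVP on geometries from B3LYP-D3(BJ)/def2-SVP in the gas phase wherever nothing else is named, with each barrier counted from the separated molecules. On which barrier lies below the other: the blind forecast that the substituted carbon at nitrogen path would have the lower barrier holds: the barrier in electronic energy above the separated molecules at ωB97M-V/def2-TZVP//B3LYP-D3(BJ)/def2-SVP in the gas phase on the substituted carbon at nitrogen path, 0.9 kcal/mol, is lower than that on the substituted carbon at carbon path, 6.4 kcal/mol. As for the size of the difference, the blind forecast of 3.0 kcal/mol for the gap by which the substituted carbon at nitrogen path would lie below the other, both barriers taken in electronic energy above the separated molecules at ωB97M-V/def2-TZVP//B3LYP-D3(BJ)/def2-SVP in the gas phase, came out 2.5 kcal/mol too small.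

Now we follow each path to its saddle point, where the reacting atoms form a ring of five atoms. The optimised structure on one side has lengths of 2.25 Å for C8-C1 and 2.63 Å for N5-C6 at the transition state of the substituted carbon at nitrogen path. On the other side we find lengths of 2.37 Å for C8-C6 and 2.31 Å for N5-C1 at the transition state of the substituted carbon at carbon path.

How far have these bonds come? A note for what follows: bond orders are Wiberg bond orders in the IAO basis, at B3LYP-D3(BJ)/def2-SVP. In the calculation, the transition state is early in both paths. Setting the progress of the two pairs of bonds side by side, the mean share of their change in bond order that the two forming bonds have made at the transition state of the substituted carbon at carbon path, 23%, and that at the transition state of the substituted carbon at nitrogen path, 19%, are about the same. Within the second path, N5-C1 and C8-C6 are about equally far along at the transition state of the substituted carbon at carbon path. On how evenly the bond changes run, the synchronicity at the transition state of the substituted carbon at carbon path, 0.93, is larger than that at the transition state of the substituted carbon at nitrogen path, 0.64.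

The product side is our next question, and there the reaction energy in electronic energy between the separate, relaxed molecules of the two sides at ωB97M-V/def2-TZVP//B3LYP-D3(BJ)/def2-SVP in the gas phase on the substituted carbon at nitrogen path, -75.4 kcal/mol, is lower than that on the substituted carbon at carbon path, -70.5 kcal/mol.

We can also ask what the geometry's own method says about the two barriers: the barrier in electronic energy above the separated molecules at B3LYP-D3(BJ)/def2-SVP in the gas phase on the substituted carbon at carbon path, 1.1 kcal/mol, is higher than that on the substituted carbon at nitrogen path, -4.9 kcal/mol.

That brings us back to the fork itself. From the common zero, the barrier in electronic energy above the separated molecules at ωB97M-V/def2-TZVP//B3LYP-D3(BJ)/def2-SVP in the gas phase of the substituted carbon at nitrogen path lies 5.5 kcal/mol below that of the substituted carbon at carbon path. We write the verdict under the two arrows: the substituted carbon at nitrogen path is favoured over the substituted carbon at carbon path, of the paths computed.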